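Take the reaction as drawn: `CC[N:1]=[N+:3]=[N-:8].CO[C:7]1=[CH:4]CCC1=O>>CC[N:1]1[N:3]=[N:8][C@:7]2(OC)C(=O)CC[C@H:4]12`. On the azide, the ethyl group sits on N1, N3 is the central nitrogen and N8 is the terminal one. The second molecule is a ring of five carbon atoms with a ketone group. In that ring, C7 carries the methoxy group and stands next to the ketone carbon, while C4 carries one hydrogen and stands next to a ring methylene.

Which bonds does the drawing ask for? N1-C4 forms and N8-C7 forms. C4-C7 drops to a single bond, and so does N1-N3. The product holds a new ring made of N1, N3, N8, C7 and C4, fused to the carbon ring along C4-C7.

The step drawn here, read from left to right, is a 1,3-dipolar cycloaddition of an azide to an alkene.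

How high is the barrier of this step? And does it remain one number once the starting point of the count or the level of theory is changed?

For the energies in this text, the level is ωB97M-V/def2-TZVP//B3LYP-D3(BJ)/def2-SVP in the gas phase, the energies are given in electronic energy and a barrier is counted from the separated molecules, unless something else is named. The step has a barrier of 19.8 kcal/mol in electronic energy above the separated molecules at ωB97M-V/def2-TZVP//B3LYP-D3(BJ)/def2-SVP in the gas phase.

Is the separated pair the one possible starting point? The two molecules also form a complex at the reactant end of the path, and that minimum is a zero of its own. This second zero gives a barrier of 22.9 kcal/mol in electronic energy above the complex of the two partners at ωB97M-V/def2-TZVP//B3LYP-D3(BJ)/def2-SVP in the gas phase.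

How far apart do the two zeros lie on the level that supplied the geometries? Counted from the complex of the two partners the barrier in electronic energy at B3LYP-D3(BJ)/def2-SVP in the gas phase is 6.6 kcal/mol higher than counted from the separated molecules. One caution: in a basis of this size each partner borrows the other's basis functions once the two are close, which lowers the complex and the transition state by a few kcal/mol against the separated molecules (basis-set superposition).

What becomes of the number when the structures stay fixed and only the level of theory changes? Level after level on the same structures (the saddle point and the minima on both sides, from B3LYP-D3(BJ)/def2-SVP), the barrier in electronic energy above the separated molecules in the gas phase reads 12.5 kcal/mol at B3LYP-D3(BJ)/def2-SVP, 20.9 kcal/mol at B3LYP/6-31G(d), 12.0 kcal/mol at B3LYP-D3(BJ)/6-31G(d) and 19.8 kcal/mol at ωB97M-V/def2-TZVP.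

Now take the level of the geometries as the reference for each comparison. From B3LYP-D3(BJ)/def2-SVP to B3LYP/6-31G(d)//B3LYP-D3(BJ)/def2-SVP the barrier, counted from the separated molecules, rises by 8.4 kcal/mol; both barriers are in electronic energy in the gas phase. From B3LYP-D3(BJ)/def2-SVP to B3LYP-D3(BJ)/6-31G(d)//B3LYP-D3(BJ)/def2-SVP the barrier, counted from the separated molecules, moves by 0.5 kcal/mol: the two values count as about the same; both barriers are in electronic energy in the gas phase.

Where does the step lead, once both new bonds to the ring stand in the product? The path ends with a -22.3 kcal/mol reaction energy in electronic energy between the minima at the two ends of the path at ωB97M-V/def2-TZVP//B3LYP-D3(BJ)/def2-SVP in the gas phase. The geometry level shows a -15.9 kcal/mol reaction energy in electronic energy between the minima at the two ends of the path at B3LYP-D3(BJ)/def2-SVP in the gas phase.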